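`C/[N:6]=[N+:4](\C)[N-:5]c1c(F)c(F)c(F)c(F)c1F.Cl[C:2]#[CH:8]>>C[N:6]1[N:4](C)[N:5](c2c(F)c(F)c(F)c(F)c2F)[CH:8]=[C:2]1Cl`

`C/[N:6]=[N+:4](\C)[N-:5]C1CCC1.Cl[C:2]#[CH:8]>>C[N:6]1[N:4](C)[N:5](C2CCC2)[CH:8]=[C:2]1Cl`

As drawn, from left to right, either reaction is a 1,3-dipolar cycloaddition of an azimine to an alkyne.

The pentafluorophenyl member and the cyclobutyl member share the same alkyne and the same chain of three nitrogens. The alkyne is chloroacetylene, with chlorine on C2 and hydrogen on C8. In the azimine, N6 carries a methyl group and is double-bonded to N4; N4 carries a second methyl group and a formal positive charge; N5 is singly bonded to N4 and carries a formal negative charge. Two bonds form in each reaction, N6-C2 and N5-C8, and no bond is drawn as breaking. N6-N4 drops to a single bond. C2-C8, a triple bond in the alkyne, is drawn as a double bond in the product.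

The one group that is changed stands directly on N5, an atom that gains a bond in the reaction. In the pentafluorophenyl member this group is a six-membered carbon ring with fluorine on each of the five carbons that do not carry the nitrogen. In the cyclobutyl member it is a saturated four-membered carbon ring, attached through one ring carbon.

Each product is a neutral five-membered ring running N6, N4, N5, C8, C2, with three nitrogens in a row and a double bond between the two carbons. Its chlorine stands on C2, beside N6, its hydrogen on C8, beside N5, and the methyl groups stay on N6 and N4.

For either member a barrier is the height above the separated molecules; each structure is optimised at B3LYP-D3(BJ)/def2-SVP, and the harmonic frequencies are computed on it at the same level; two barriers that lie 1.0 kcal/mol or less apart count as too close to call; the level and the medium stay the same throughout: B3LYP-D3(BJ)/def2-SVP, in the gas phase; to get the zero-point-corrected energy, the harmonic vibrations' zero-point energy is added to the electronic energy.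

The pentafluorophenyl member comes to a barrier of 9.4 kcal/mol in electronic energy, the cyclobutyl member to one of 11.3 kcal/mol; the gap is 1.9 kcal/mol, and the lower barrier is the pentafluorophenyl member's.

The barriers in the zero-point-corrected energy are 10.2 kcal/mol for the pentafluorophenyl member and 12.2 kcal/mol for the cyclobutyl member; between the two lies a gap of 2.0 kcal/mol, the pentafluorophenyl member being the lower.

The change from electronic energy to the zero-point-corrected energy moves the pentafluorophenyl member's barrier by +0.8 kcal/mol and the cyclobutyl member's by +0.9 kcal/mol; the cyclobutyl member's barrier less the pentafluorophenyl member's makes a gap of +1.9 kcal/mol before the change and of +2.0 kcal/mol after, a move of 0.1 kcal/mol.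

Taking the counted pairs of the class together, 532 pairs of 359 reactions, a barrier's move has a median size of 0.9 kcal/mol, a gap's move one of 0.2 kcal/mol, and eight of ten gaps move by no more than 0.3 kcal/mol; among the 355 pairs with a called gap in electronic energy the order is the same in the zero-point-corrected energy for 342, the other way round for none and too close to call for 13; this pair is among those counted.

When a further pair of the class is taken up, the gap in the zero-point-corrected energy is usually found within 0.3 kcal/mol of the gap in electronic energy; against a gap's 0.2 kcal/mol, a barrier's own median move is 0.9 kcal/mol: twice as much or more; the 0.3 kcal/mol comes from the spread of the gaps' moves and holds nothing of the error of the harmonic treatment.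

With 0.1 kcal/mol, the move of this pair's gap lies within the 0.3 kcal/mol that eight of ten keep; the pentafluorophenyl member has the lower barrier in electronic energy and in the zero-point-corrected energy alike: the order holds.

How often such an estimate holds was counted on some computed cases of the class; for further cases it may hold less often.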